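Look at the bonds to be made and broken in `C[C-:7]([CH:3]=[CH2:5])[N+:1](c1ccccc1Cl)=[CH2:4]>>C[C:7]1=[CH:3][CH2:5][CH2:4][N:1]1c1ccccc1Cl`: C4-C5 forms, and no bond breaks outright. N1-C4 drops to a single bond, C3-C5 drops to a single bond, and C7-C3 rises to a double bond. The step drawn here, read from left to right, is a 1,5-electrocyclisation of a C-vinyl azomethine ylide. The drawing tells me what to look at. The two carbons that have to meet are both methylene ends: C4 is attached to the positive nitrogen N1, and C5 is the end of the vinyl group on the negative carbon C7. A methyl group sits on C7, and N1 carries the chlorophenyl ring, with the chlorine next to the point of attachment. The product holds a five-membered ring with one nitrogen in it.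

So what do I want to know as someone who has to make this ring? How close do the two methylene ends get at the top of the climb? The optimised structure has C4-C5 at 2.51 Å at the transition state, to set beside C4-C5 at 1.54 Å at the product end of the path. For what comes next, bond orders are Wiberg bond orders in the IAO basis and charges are IAO charges. How far has the new bond come at that point? The saddle point shows C4-C5 with a bond order of 0.42 at the transition state, and C4-C5 has covered 28% of the way to its product bond order. Where do the bonds of the old framework stand at the same geometry? The calculation puts them at C7-C3 with a bond order of 1.45, N1-C4 with a bond order of 1.26 and C3-C5 with a bond order of 1.48.

Does charge pile up on the two ends as they meet? The methylene on nitrogen shows a charge of -0.34 e on C4 at the reactant end of the path beside a charge of -0.28 e on C4 at the transition state. The vinyl end shows a charge of -0.35 e on C5 at the reactant end of the path beside a charge of -0.34 e on C5 at the transition state.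

Is there any halfway stop along the route, and where does the top lie? The path runs in one stage, and the saddle point is early.

Now the cost, which is what decides whether I care. The level is B3LYP-D3(BJ)/def2-SVP in the gas phase, the energies are given in electronic energy and a barrier is counted from the reactant at its lowest located minimum, unless something else is named. The step has to clear a barrier that comes to 11.5 kcal/mol in electronic energy above the reactant at its lowest located minimum at B3LYP-D3(BJ)/def2-SVP in the gas phase. And where does it end? The ring closure finishes with a -40.5 kcal/mol reaction energy in electronic energy between the reactant and the product, each at its lowest located minimum at B3LYP-D3(BJ)/def2-SVP in the gas phase.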